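The bonds that have to be made and broken are named by the atom labels of `O=[C:1]=[CH2:4].BrC=[C:3]=[O:2]>>O=[C:1]1[CH2:4]/[C:3](=C\Br)[O:2]1`. The step drawn here, read from left to right, is a [2+2] cycloaddition of two ketenes to a 4-alkylidene beta-lactone (the diketene type). Two bonds form, C4-C3 and C1-O2. C4-C1 drops to a single bond, and C3-O2 drops to a single bond. The drawn structures show no bond that breaks outright, and every atom of both molecules stays in the product.

The parent ketene is `O=[C:1]=[CH2:4]`. Its central carbon, C1, bears an unlabelled oxygen through one double bond and is joined through the other to C4, a methylene end with two hydrogens. The second molecule, `BrC=[C:3]=[O:2]`, is bromoketene. Its central carbon, C3, is doubly bonded to O2 and to an unlabelled carbon that holds the bromine and one hydrogen. The bromine therefore stands on no labelled atom, and that carbon stays outside the new bonds. Each molecule offers one of its two double bonds as drawn: the parent ketene its carbon-carbon double bond, bromoketene its carbon-oxygen double bond. The methylene carbon C4 is paired with the central carbon C3, and the central carbon C1 with the oxygen O2.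

New in `O=[C:1]1[CH2:4]/[C:3](=C\Br)[O:2]1` is a four-membered ring of C1, C4, C3 and O2. C1 now bears O2 and is a ring carbonyl carbon, and C3 bears O2 and C4 in the ring and an exocyclic double bond to the bromine-bearing carbon. Gas phase, electronic energies, barriers from the separated molecules; the geometries come from B3LYP-D3(BJ)/def2-SVP. Between B3LYP-D3(BJ)/def2-SVP and B3LYP-D3(BJ)/def2-TZVP this step's barrier moves by +1.3 kcal/mol: from 14.6 kcal/mol to 15.9 kcal/mol. Of its class 266 steps are computed alike: for them that move has a median of +2.5 kcal/mol, and eight of ten lie between +1.2 kcal/mol and +3.4 kcal/mol: this step lies inside that span. The barrier at B3LYP-D3(BJ)/def2-SVP with the class's median added came within 1.3 kcal/mol of the barrier at B3LYP-D3(BJ)/def2-TZVP in eight of ten or more of these steps: allow for as much on a next step of the class. For this step the sum is 17.1 kcal/mol and the barrier at B3LYP-D3(BJ)/def2-TZVP 15.9 kcal/mol: 1.2 kcal/mol apart, within the allowance.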